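`Fc1cc(F)cc(C[C:5][F:4])c1.C1CC1[SiH3:2]`

The carbon C5 carries F4 and a methylene group, and that methylene group leads to a phenyl ring with two more fluorine atoms on it. In the silane, Si2 carries a cyclopropyl group and three hydrogens, H2 among them. The reaction as drawn is `Fc1cc(F)cc(C[C:5][F:4])c1.C1CC1[SiH3:2]>>Fc1cc(F)cc(C[C@H:5]([F:4])[SiH2:2]C2CC2)c1`. As drawn, from left to right, this step is an insertion of a singlet carbene into the Si-H bond of a hydrosilane. Reading the drawing from left to right, C5-Si2 forms, C5-H2 forms and Si2-H2 breaks. H2 ends up on C5, and the silicon stays bonded to its cyclopropyl group.

Anyone planning this reaction wants one barrier to write in the notebook, yet the same saddle point can be quoted as several figures. How high is it over the complex of the two partners? What becomes of that figure as each correction goes on? And where does the step lead?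

One convention comes before any figure: unless the sentence names something else, read every energy as electronic energy at ωB97M-V/def2-TZVP on geometries from B3LYP-D3(BJ)/def2-SVP in the gas phase and every barrier as measured from the complex of the two partners. Start with the plainest kind of energy. The saddle point has a barrier of 1.8 kcal/mol above the complex of the two partners, in electronic energy at ωB97M-V/def2-TZVP//B3LYP-D3(BJ)/def2-SVP in the gas phase. Put in the zero-point energy and the step shows a barrier of 2.2 kcal/mol above the complex of the two partners, in electronic energy with zero-point energy at ωB97M-V/def2-TZVP//B3LYP-D3(BJ)/def2-SVP in the gas phase. Enthalpy is the next kind, and there the step has a barrier of 1.3 kcal/mol above the complex of the two partners, in enthalpy at ωB97M-V/def2-TZVP//B3LYP-D3(BJ)/def2-SVP in the gas phase. The harmonic treatment of free energy brings a barrier of 4.4 kcal/mol above the complex of the two partners, in free energy (harmonic, 1 atm) at ωB97M-V/def2-TZVP//B3LYP-D3(BJ)/def2-SVP in the gas phase.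

Free energy can also be worked out with the low modes handled after Grimme. That treatment gives each vibration an entropy between that of a harmonic oscillator and that of a free rotor, the closer to the rotor the softer the vibration, and the other vibrational terms stay harmonic. Handled this way, the step has a barrier of 3.6 kcal/mol above the complex of the two partners, in free energy (low modes after Grimme, 1 atm) at ωB97M-V/def2-TZVP//B3LYP-D3(BJ)/def2-SVP in the gas phase.

Now the standard state. On the harmonic route, the change of standard state brings a barrier of 4.4 kcal/mol above the complex of the two partners, in free energy (harmonic, 1 M) at ωB97M-V/def2-TZVP//B3LYP-D3(BJ)/def2-SVP in the gas phase. On the route after Grimme, the same change brings a barrier of 3.6 kcal/mol above the complex of the two partners, in free energy (low modes after Grimme, 1 M) at ωB97M-V/def2-TZVP//B3LYP-D3(BJ)/def2-SVP in the gas phase.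

That leaves the end of the path. The step has a reaction energy of -78.3 kcal/mol between the minima at the two ends of the path, in electronic energy at B3LYP-D3(BJ)/def2-SVP in the gas phase. The calculation finds a reaction energy of -77.1 kcal/mol between the minima at the two ends of the path, in electronic energy at ωB97M-V/def2-TZVP//B3LYP-D3(BJ)/def2-SVP in the gas phase.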